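`FC(F)[C:1]#[N+:3][S-:9].C1C[C:2](=[O:4])CCO1`

Start with the bonds you have to make, class: C1-O4 forms and S9-C2 forms. No bond is drawn as breaking altogether, yet two bonds change what they are: C1-N3 is drawn triple on the left and double on the right, and O4-C2 drops to a single bond. Here is the whole reaction; keep it in front of you: `FC(F)[C:1]#[N+:3][S-:9].C1C[C:2](=[O:4])CCO1>>FC(F)[C:1]1=[N:3][S:9][C:2]2(CCOCC2)[O:4]1`

Take the left partner, `FC(F)[C:1]#[N+:3][S-:9]`. C1 carries the difluoromethyl group and is triple-bonded to N3; N3 carries the formal plus charge, and S9, bonded to N3, carries the formal minus charge. Now the other partner, `C1C[C:2](=[O:4])CCO1`. It is a six-membered ring with one oxygen in it and a carbonyl group across from that oxygen. The carbonyl carbon is C2 and its oxygen is O4, and two methylene groups stand on each side between C2 and the ring oxygen.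

The step drawn here, read from left to right, is a 1,3-dipolar cycloaddition of a nitrile sulfide to a carbonyl group.

Now read the right side, `FC(F)[C:1]1=[N:3][S:9][C:2]2(CCOCC2)[O:4]1`. Notice the pairing: the carbon end of the nitrile sulfide, C1, goes to the oxygen O4, and the sulfur end, S9, goes to the carbon C2. Walk around the new ring with me: C1, N3, S9, C2, O4, and back to C1. That ring has five members, and it shares one carbon with the old six-membered ring. The shared carbon is C2. Both formal charges are gone on the right. C1 keeps its difluoromethyl group, and O4 now links C1 to C2.

Now you need a yardstick for the energies and the bonds. For everything below, barriers are counted from the complex of the two partners; unless something else is named they are given in electronic energy, in the gas phase, at B3LYP-D3(BJ)/def2-SVP. The charges are IAO charges and the bond orders are of Wiberg's kind, in the IAO basis.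

Put your eye on C1-O4 and S9-C2. 3% into the stretch of the path in which the bonds change, the electronic energy at B3LYP-D3(BJ)/def2-SVP in the gas phase stands at 8.1 kcal/mol above the complex of the two partners; C1-O4 is 2.42 Å long (bond order 0.04), S9-C2 is 2.96 Å long (0.07).

Where does the transition state lie? The transition state comes at 42% of the stretch of the path in which the bonds change. How high is it? The climb is a barrier in electronic energy above the complex of the two partners at B3LYP-D3(BJ)/def2-SVP in the gas phase that comes to 15.6 kcal/mol. Beside it stands a barrier in electronic energy above the complex of the two partners at ωB97M-V/def2-TZVP//B3LYP-D3(BJ)/def2-SVP in the gas phase that comes to 14.9 kcal/mol. How far have the two new bonds come at that saddle point? The two forming bonds have made 32% of their change in bond order at the transition state, on average: by that measure (under 40% early, over 60% late) it is early; where it lies on the way, in per cent of the stretch, is another measure. The path runs in one stage.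

Now go back to C1-O4 and S9-C2. 97% into the stretch of the path in which the bonds change, the electronic energy at B3LYP-D3(BJ)/def2-SVP in the gas phase stands at 14.8 kcal/mol below the complex of the two partners; C1-O4 is 1.38 Å long (bond order 1.02), S9-C2 is 2.11 Å long (0.84). The point at 97% of that stretch is not the path's end: its energy stands 10.1 kcal/mol above the minimum at the product end of the path. The step has a reaction energy of -24.9 kcal/mol in electronic energy between the minima at the two ends of the path at B3LYP-D3(BJ)/def2-SVP in the gas phase. On the same geometries the more reliable ωB97M-V/def2-TZVP gives this step a reaction energy of -36.0 kcal/mol.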